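Let us begin with what the forecaster could see and what it could not. It had the structures, the bonds that change, the level of theory and the medium; it had no number from the calculation. We put on the board just what it had: `C/[C:2](C1OCCO1)=[S+:5]\[O-:7].CC(=O)[C:6]#[CH:4]>>CC(=O)[C:6]1=[CH:4][O:7][S:5][C@@:2]1(C)C1OCCO1`. As drawn, from left to right, this step is a 1,3-dipolar cycloaddition of a sulfine (a thiocarbonyl oxide) to an alkyne. Partner A is `C/[C:2](=[S+:5]\[O-:7])C1OCCO1`, which bears C2, S5 and O7, and partner B is `[CH:4]#[C:6]C(C)=O`, which bears C4 and C6.

Read the drawing slowly. In partner A, C2 carries a methyl group and a dioxolanyl group and is double-bonded to S5, and S5 carries O7. The drawing puts a formal positive charge on S5 and a formal negative charge on O7. In partner B, C6 carries the acetyl group and is triple-bonded to C4, the terminal carbon with its hydrogen. Two bonds form, C2-C6 and O7-C4, and a ring of five atoms closes through C2, S5, O7, C4 and C6. The product draws C6-C4 as a double bond and C2-S5 as a single bond.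

The forecaster reasoned that the acetyl group would pull electron density out of the alkyne and make C4 the more electrophilic end. It expected the negatively charged O7 to advance furthest toward C4. It inferred that the substituents on C2 should hold that end back on its way to C6. It expected C2-C6 to lag and to be the longer forming bond, and it guessed a length for each of the two. The forecaster thought the stiff triple bond would have to bend at a cost, and it argued that the polar match of O7 with C4 should lower that cost. It guessed a single figure for the barrier from these two considerations. The forecaster concluded that one advanced bond beside one long bond would make a central transition state.

Now the calculation. The optimised saddle point has a single imaginary frequency of 469i cm-1. We look at the motion of the two contacts in that mode. C2-C6 makes up 19% of the stretching of the two forming bonds in the imaginary mode, and O7-C4 makes up 81% of the stretching of the two forming bonds in the imaginary mode.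

Then the distances themselves, one contact at a time. At the carbon end, the optimised structure has C2-C6 at 2.51 Å at the transition state. The forecast of 2.35 Å for C2-C6 is 0.16 Å shorter than the calculated value. At the oxygen end, the same structure has O7-C4 at 1.83 Å. The forecast of 2.10 Å for O7-C4 is 0.27 Å longer than the calculated value. The path runs on to the closed ring, which has C2-C6 at 1.52 Å at the product end of the path and O7-C4 at 1.33 Å.

How high is the climb to the saddle point? What follows is electronic energy at M06-2X/def2-TZVP on geometries from B3LYP-D3(BJ)/def2-SVP in the gas phase wherever nothing else is named, with each barrier counted from the separated molecules. The calculation gives a 17.4 kcal/mol barrier in electronic energy above the separated molecules at M06-2X/def2-TZVP//B3LYP-D3(BJ)/def2-SVP in the gas phase. The blind forecast of 18.0 kcal/mol for the barrier in electronic energy above the separated molecules at M06-2X/def2-TZVP//B3LYP-D3(BJ)/def2-SVP in the gas phase lies 0.6 kcal/mol over the calculated value and counts as a hit. For the whole step, the computed result is a reaction energy in electronic energy between the separate, relaxed molecules of the two sides at M06-2X/def2-TZVP//B3LYP-D3(BJ)/def2-SVP in the gas phase that comes to -60.1 kcal/mol.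

Next we draw the frontier orbitals of the two molecules side by side. The gap from the HOMO of partner B to the LUMO of partner A at B3LYP-D3(BJ)/def2-SVP, 5.4 eV, is larger than the gap from the HOMO of partner A to the LUMO of partner B at B3LYP-D3(BJ)/def2-SVP, 4.8 eV. Before we follow charge and bonding across the saddle point, we fix our terms: the charges are IAO charges and the bond orders are of Wiberg's kind, in the IAO basis, at B3LYP-D3(BJ)/def2-SVP. Where does the charge go? Partner A has given up 0.13 e of charge at the transition state, and partner B has taken up 0.13 e of charge at the transition state.

How far have the bonds come? At the saddle point we read a C2-C6 bond order of 0.22 at the transition state and an O7-C4 bond order of 0.49. The other three bonds on the board stand at a C2-S5 bond order of 1.38, a C6-C4 bond order of 2.33 and an S5-O7 bond order of 1.06. We now count the progress of the two new contacts from those orders. C2-C6 has made 22% of its change in bond order, and O7-C4 has made 41% of its change in bond order. The two forming bonds have made 32% of their change in bond order on average, alongside a synchronicity of 0.69 at the transition state. The blind forecast that the transition state would be central does not hold: this is an early transition state.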